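`N#Cc1ccc([C:1](c2ccc(C#N)cc2)=[O+:2][O-:8])cc1.[OH2:9]>>N#Cc1ccc([C:1](c2ccc(C#N)cc2)([O:2][OH:8])[OH:9])cc1`

`Fc1cccc([C:1](c2cccc(F)c2)=[O+:2][O-:8])c1.[OH2:9]>>Fc1cccc([C:1](c2cccc(F)c2)([O:2][OH:8])[OH:9])c1`

Taken from left to right as drawn, the one reaction is an addition of the O-H bond of a single water or alcohol molecule across a carbonyl oxide, computed in the gas phase and so is the other.

What stays the same in the 4-cyanophenyl member and the 3-fluorophenyl member is the reacting core and its labels. On the left-hand side of each stand two separate molecules. One is the carbonyl oxide, with C1 doubly bonded to O2, a positive formal charge on O2 and a negative one on O8. The other is a water molecule, with H9 bonded to O9. On the right-hand side stands a single neutral molecule. Two bonds are new there: C1-O9 forms, leaving O9 as a hydroxyl oxygen on C1, and O8-H9 forms, capping the oxygen chain that runs from C1 through O2 to O8. One bond is gone: O9-H9 breaks. C1-O2 drops to a single bond, and both formal charges disappear, so C1 carries four single bonds on the right-hand side.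

The one thing changed is the aryl group, and each molecule has two identical copies of it. In the 4-cyanophenyl member both rings carry a cyano group para to the ring carbon bonded to C1. In the 3-fluorophenyl member both rings carry a fluorine meta to that ring carbon. On each side of both reactions, the rings are bonded directly to C1, an atom whose bonds change. The cyano group and the fluorine stand several bonds away from C1.

The same structures, optimised at B3LYP-D3(BJ)/def2-SVP, are used for both kinds of energy, and the harmonic frequencies come from that level; neither the level nor the medium changes: each number is a reaction energy at B3LYP-D3(BJ)/def2-SVP in the gas phase; for both members the reaction energy is taken between the separate, relaxed molecules of the two sides, right-hand side less left-hand side; which member has the lower, that is the more negative, reaction energy is said only for differences above 1.0 kcal/mol; the zero-point-corrected energy of a molecule is its electronic energy together with what its harmonic vibrations hold at absolute zero.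

In electronic energy the reaction energy of the 4-cyanophenyl member is -42.7 kcal/mol and that of the 3-fluorophenyl member -41.6 kcal/mol: a difference of 1.1 kcal/mol, and the 4-cyanophenyl member lies lower.

For the reaction energy in the zero-point-corrected energy the calculation returns -38.8 kcal/mol for the 4-cyanophenyl member and -37.8 kcal/mol for the 3-fluorophenyl member; with a difference of 1.0 kcal/mol no lower member is named.

The difference, the 3-fluorophenyl member's reaction energy less the 4-cyanophenyl member's, is itself a reaction energy: that of a formal exchange, the 3-fluorophenyl member's reaction run forwards and the 4-cyanophenyl member's run backwards.

From electronic energy to the zero-point-corrected energy, +3.9 kcal/mol is the shift of the 4-cyanophenyl member's reaction energy and +3.8 kcal/mol that of the 3-fluorophenyl member's; the difference reads +1.1 kcal/mol in electronic energy and +1.0 kcal/mol in the zero-point-corrected energy and so changes by 0.1 kcal/mol.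

Within the class (132 counted pairs from 95 reactions), the median sizes are 3.7 kcal/mol for the shift of a reaction energy and 0.3 kcal/mol for the change of a difference; in eight pairs out of ten the change stays at 1.1 kcal/mol or less; a lower member is named in electronic energy in 87 pairs; in the zero-point-corrected energy that member stays lower in 80, gives way in none, and the call is too close in 7; this pair was itself counted.

In the case of one more pair from this class, carry the difference in electronic energy over unchanged; eight times out of ten the difference in the zero-point-corrected energy lies within 1.1 kcal/mol of that; in 80 of the 87 ranked pairs the lower member stays the same; one reaction energy alone shifts by 3.7 kcal/mol in the median, at least double the 0.3 kcal/mol of a difference; agreement between the two settings is counted; the accuracy of the harmonic treatment is a separate matter.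

Carried over unchanged, this pair's difference would be off by 0.1 kcal/mol, within the 1.1 kcal/mol allowed; and a ranking is possible in electronic energy (the 4-cyanophenyl member lower) but not in the zero-point-corrected energy.

How often such an estimate holds was counted on some computed cases of the class; for further cases it may hold less often.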